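The bonds to be broken in `CCC[C:7]1=[C:6](Cl)[CH2:3][N:5]=[N:4][CH2:1]1>>CCC[C:7]([C:6](Cl)=[CH2:3])=[CH2:1].[N:5]#[N:4]` are C3-N5 and C1-N4, and the step forms no bond between atoms that are not already joined. The remaining changes are changes of order: C3-C6 rises to a double bond, C7-C1 rises to a double bond, N4-N5 rises to a triple bond, and C6-C7 drops to a single bond.

The reactant is a six-membered ring of four carbons and two nitrogens. The two nitrogens are neighbours, N4 and N5, joined by a double bond. The ring's other double bond joins C6 and C7; C6 bears the chlorine and C7 bears the propyl chain. C1 and C3 are the two methylene carbons of the ring: C1 stands between N4 and C7, and C3 stands between N5 and C6.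

The ring therefore opens at two places, each of them a bond from a methylene carbon to a nitrogen. With C3-N5 and C1-N4 gone, the two nitrogens leave as dinitrogen, `N#N`, and the four ring carbons remain as an open chain, `[CH2:3]=[C:6](Cl)[C:7](=[CH2:1])CCC`, in the order C3, C6, C7, C1. That chain is a diene whose two double bonds stand at its ends, with C3 and C1 as terminal methylene groups. The chlorine stays on C6 and the propyl chain stays on C7. Counted as drawn, the reactant has two double bonds, and the products have two double bonds and one triple bond. Every structure as drawn is neutral.

The structures give the list of changes, and the height of the pass between the ring and these products remains to be found. How high is the saddle point that connects them?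

Each number in a solvent rests on single points at the gas-phase geometries, in electronic energy at B3LYP-D3(BJ)/def2-SVP, and is set against the gas phase; the barrier is counted from the minimum at the reactant end of the path; up to 0.5 kcal/mol counts as about the same. For the passage from the ring to the diene and dinitrogen, the calculation gives a barrier of 10.9 kcal/mol in the gas phase. In acetonitrile the conductor-like model raises the barrier by 1.9 kcal/mol and SMD raises it by 2.7 kcal/mol. In toluene the conductor-like model raises the barrier by 1.1 kcal/mol and SMD raises it by 1.6 kcal/mol. Of the two solvents in the conductor-like model, acetonitrile gives the higher barrier, by 0.8 kcal/mol. Charges are IAO charges. The labelled atoms are C1, C3, C6, C7, N4 and N5, the atoms of the ring as drawn; at them C3-N5 and C1-N4 break, C3-C6 and C7-C1 rise to double bonds, N4-N5 rises to a triple bond, and C6-C7 drops to a single bond. The labelled atoms bear about as much charge, whatever its sign, at the transition state as at the reactant end of the path. Take 100 steps computed alike whose labelled atoms bear about as much charge, signs aside, at the transition state: acetonitrile in the conductor-like model lowers the barrier in 51 of them, leaves it about the same in 33 and raises it in 16; this step is among the 16 with the higher barrier; in SMD acetonitrile raises this step's barrier.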